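How far along its path does the saddle point lie when this bicyclic adduct gives up carbon dioxide, and does the step stand with the others of its class?

Start at the reactant end of the path, where every bond is still as drawn: `COC(=O)[C:3]1=[CH:4][C@H:5]2C[C@@H](c3cccs3)[C@@H:7]1[O:2][C:9]2=O>>COC(=O)[C:3]1=[CH:7][C@H](c2cccs2)C[CH:5]=[CH:4]1.O=[C:9]=[O:2]`.

The step drawn here, read from left to right, is a retro-Diels-Alder loss of carbon dioxide from the bicyclic adduct of a 2-pyrone and an alkene.

Let us read the left side atom by atom. The reactant holds a six-membered carbocycle made of C3, C4, C5, a methylene carbon, a methine carbon and C7. C5 and C7 stand across that ring from each other, and a two-atom bridge links them: C7 is bonded to O2, O2 is bonded to C9, and C9 is bonded to C5. C9 also carries a carbonyl oxygen, so this bridge is a cyclic ester. C3 and C4 share the carbon-carbon double bond of the ring, and they form another two-atom link between C5 and C7. The methylene and methine carbons form the third link.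

Now look at what sits on and beside the reacting atoms. C3 bears a methyl ester group, and C3 is bonded directly to C7. C4 bears a hydrogen. C5 bears a hydrogen and is bonded to the methylene carbon. C7 bears a hydrogen and is bonded to the methine carbon, which carries a thiophene ring, joined through the ring carbon next to sulfur. So C7 has the ester-bearing carbon on one side and the thiophene-bearing carbon on the other, while the neighbours of C5 carry neither group.

Then comes the right side. Two bonds break: C5-C9 and C7-O2. The atoms C9 and O2 leave with the carbonyl oxygen as carbon dioxide, and O2-C9 rises to a double bond. The carbocycle stays six-membered and becomes a cyclohexadiene: C5-C4 rises to a double bond, C3-C7 rises to a double bond, and C4-C3 drops to a single bond. The ester group stays on C3, which now stands in the middle of the diene, bonded to both C4 and C7. The methine carbon keeps its hydrogen and its thiophene ring, and the methylene carbon stays between it and C5.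

Counted from the minimum at the reactant end of the path, the energies are electronic, at B3LYP-D3(BJ)/def2-SVP in the gas phase; how far a bond has come is measured by the share made of its change in Wiberg bond order from end to end of the path.

33.0 kcal/mol up to the saddle point, -6.0 kcal/mol from end to end of the path.

The saddle point in numbers: C5-C9 1.83 Å (bond order 0.55) and C7-O2 2.16 Å (bond order 0.27).

On the mean the two breaking bonds have come 56% of their way at the saddle point; the 246 steps of its class computed alike show a median of 54%, eight of ten between 53% and 55%: this step lies at the upper edge of that span, within a point of its end.

Halved at the median of their reaction energies, -9.5 kcal/mol, these steps show a median of 54% at the saddle points of the more downhill half and of 54% in the other half: within a point of each other: in this class the two halves do not part; this step is of the less downhill half.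

Beside two other classes computed alike, from the most downhill on, each with its median reaction energy and the median of how far the bonds have come at its saddle points: a hydride shift from boron to carbon in the Lewis adduct of a borane and a carbonyl compound, 238 steps: -37.7 kcal/mol, 9%; this step's class, 246 steps: -9.5 kcal/mol, 54%; a loss of carbon dioxide from a 4-alkylidene beta-lactone to an allene, 60 steps: -3.3 kcal/mol, 61%.

In 0 of every 100 steps of this step's class the bond that stands in C5-C9's place is further along at the saddle point than the one in C7-O2's, in 100 the other way round; in 0 the two are level or no call can be made; in this step C7-O2 is the further along.

Eight of ten or more of the steps of this step's class keep within one point of its median; allow for as much on a next step of the class.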